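Start with the drawing and with what sits on the carbons that react: `CC(C)[C:8](C)=[C:1]=O.CO[C:3](C)=[C:2]=O>>CO[C@:3]1(C)[C:1](=O)[C@:8](C)(C(C)C)[C:2]1=O`. The step drawn here, read from left to right, is a [2+2] cycloaddition of two ketenes to a cyclobutane-1,3-dione.

Take the molecule on the left, `C[C:8](=[C:1]=O)C(C)C`. Its carbon C8 carries a methyl group and an isopropyl group, and a double bond joins C8 to C1. C1 carries no group at all: it has that double bond and a second double bond to its oxygen. The molecule on the right, `CO[C:3](C)=[C:2]=O`, has that layout too, with other groups. C3 carries a methyl group and a methoxy group, a double bond joins C3 to C2, and C2 holds a double bond to its oxygen. So each molecule brings one carbon with two groups on it and one carbon with an oxygen on it.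

The labels show which atoms pair up. Each oxygen-bearing carbon is joined to the carbon with two groups from the other molecule. C8-C2 forms, a new bond from the carbon with the methyl and isopropyl groups to the oxygen-bearing carbon of the second molecule. C1-C3 forms, a new bond from the other oxygen-bearing carbon to the carbon with the methyl and methoxy groups. In the same step C8-C1 drops to a single bond, and C3-C2 drops to a single bond. The carbon-oxygen double bonds at C1 and C2 stand on both sides of the arrow.

What is new in the product, `CO[C@:3]1(C)[C:1](=O)[C@:8](C)(C(C)C)[C:2]1=O`, is a four-membered carbon ring, running C3, C1, C8, C2. C1 and C2 are now ring ketone carbons. C8 holds its methyl and isopropyl groups beside two ring bonds, and C3 holds its methyl and methoxy groups beside two ring bonds. The drawing also fixes the configuration at C3 and at C8.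

In this class two molecules meet at the saddle point; level, geometries and harmonic frequencies: B3LYP-D3(BJ)/def2-SVP; ideal gases, 298.15 K, 1 atm each; barriers count from the separated molecules. A Gibbs free energy of activation adds to the electronic barrier the changes in zero-point energy, thermal enthalpy and, times minus the temperature, entropy. This reaction's barrier: 5.7 kcal/mol in electronic energy, 21.7 kcal/mol in free energy; the correction is +16.0 kcal/mol. By itself the entropy term is +15.3 kcal/mol: two molecules that moved freely are one unit at the saddle point, and that motion is now vibration. 99 reactions of the class are counted: their median correction is +13.8 kcal/mol, and four of five run from +12.9 kcal/mol to +14.7 kcal/mol; here it lies over that range. A margin of 0.9 kcal/mol around the electronic barrier plus 13.8 kcal/mol took in at least four in five of these reactions: keep it for a further reaction. 5.7 kcal/mol plus 13.8 kcal/mol makes 19.5 kcal/mol; computed: 21.7 kcal/mol; the gap, 2.2 kcal/mol, lies outside the margin.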